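`C[CH:3](C)[CH:1](N)[NH:5]O.[O:4]=[CH2:8]`

Which bonds have to be made and broken between C3, C1, N5 and H5 on one side and C8 and O4 on the other in `C[CH:3](C)[CH:1](N)[NH:5]O.[O:4]=[CH2:8]>>C[CH:3](C)[CH2:8][OH:4].N/[CH:1]=[N:5]\O`? A carbon-carbon bond forms, a hydrogen-oxygen bond forms, a carbon-carbon bond breaks, a hydrogen-nitrogen bond breaks, a carbon-nitrogen single bond becomes a double bond and a carbon-oxygen double bond becomes a single bond: this pattern the step shares with the other members of its class, steps that start from two molecules, all from a public data set, all recomputed alike. For the class it counts which bonds change and which of them share an atom, nothing else in the molecules; no member has more than 10 non-hydrogen atoms.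

What are the two starting molecules? In the first, the saturated carbon C1 bears one hydrogen, an amino group, N5 and C3. C3 is the central carbon of an isopropyl group, with two methyl groups and one hydrogen on it. N5 bears a hydroxy group and H5. The partner is formaldehyde, with C8 doubly bonded to O4.

Which named atoms exchange partners? C3-C1 breaks and C3-C8 forms, which carries the isopropyl group from C1 to C8. H5-N5 breaks and O4-H5 forms, which carries H5 from N5 to O4. C1-N5 rises to a double bond and C8-O4 drops to a single bond. At the saddle point the reacting atoms form a ring of six atoms.

What is new in the products? One is isobutanol, in which C8 is now a methylene carbon bearing C3 and the new hydroxy group of O4 and the former H5. The other has C1 bearing one hydrogen and the amino group, doubly bonded to N5, which keeps its hydroxy group.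

Barriers from the separated molecules, in electronic energy, in the gas phase, on geometries optimised at B3LYP-D3(BJ)/def2-SVP. From B3LYP/def2-SVP to B3LYP-D3(BJ)/def2-SVP this step's barrier goes from 57.0 kcal/mol to 51.0 kcal/mol: by -6.0 kcal/mol. Eight of ten of the 98 steps of its class computed alike show a move between -8.4 kcal/mol and -5.4 kcal/mol, with a median of -7.1 kcal/mol: this step lies inside that span. Take the barrier at B3LYP/def2-SVP of a next step computed alike and add the median of its class; the barrier at B3LYP-D3(BJ)/def2-SVP should lie within 1.7 kcal/mol of that: the sum lay that near in eight of ten or more of the steps counted. Taken as it is, this step's barrier at B3LYP/def2-SVP misses the one at B3LYP-D3(BJ)/def2-SVP by 6.0 kcal/mol; the class's median added gives a sum of 49.9 kcal/mol, 1.1 kcal/mol away: within the allowance. This step is one of the 98 steps counted.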